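In `[C@H]12CC3=C([C@@H](C([C:8]2=[CH2:4])=O)C1)[C@@]1(CCC[C@](C)(CO)[C@H]1CC3)C.C[CH:1]C>>C1[C@](CO)([C@@H]2[C@](CC1)(C)C1[C@H]3C(=O)[C:8]([CH2:4][CH:1](C)C)[C@@H](CC=1CC2)C3)C`, the methylene carbon C4 carries two hydrogens and is double-bonded to the ring carbon C8, which stands next to the ketone carbonyl group, while C1 of the isopropyl radical carries one hydrogen and two methyl groups. The step is an addition of a carbon radical at the unsubstituted end of an alkene that bears a carbonyl group. The bond C4-C1 forms and C4-C8 becomes single, and in the product the unpaired electron stands on C8.

The forecaster reasoned that the isopropyl radical should be nucleophilic and that the ketone should lower the acceptor orbital of the alkene. It thought that these polar and orbital effects would favour the addition. The forecaster expected delocalisation into the carbonyl group to help the new radical at C8. A clearly exothermic step should give an early transition state with a long forming bond. The forecaster assumed that stabilisation of the two partners by dispersion would be partly retained at the saddle point. It thought that stiffening the soft intermolecular modes would add to the electronic barrier in free energy.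

What does the forming bond measure at the transition state? The optimised transition state has C4-C1 at 2.38 Å in the transition state. The forecast of 2.31 Å for C4-C1 turned out 0.07 Å too short. The new bond then measures C4-C1 at 1.54 Å at the path's end. For the alkene bond, the optimised structures show a C4-C8 length of 1.32 Å at the reactant end, C4-C8 at 1.35 Å at the saddle point and C4-C8 at 1.48 Å at the product end of the path.

How high is the barrier to this addition? The zero is the complex of the two partners, with gas-phase free energy (low modes treated after Grimme, at 298 K and 1 atm). OrbMol v2 (a neural network potential) provided both energies and geometries. Attack of C1 on C4 has a barrier of 5.6 kcal/mol. The blind forecast of 7.0 kcal/mol for the barrier was 1.4 kcal/mol too high. For the step as a whole, the computation finds a reaction energy of -27.7 kcal/mol, from one end of the path to the other. A single conformer and arrangement of the partners was followed, and a lower one may exist. The potential was built to copy ωB97M-V in def2-TZVPD.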